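The step is drawn as `[CH:2](=[CH2:3])CN(c1[c:4]c(C(=O)O)sc1C(=O)OC)C(=O)Nc1ccc(C)cc1>>O=C(O)c1sc(C(OC)=O)c2[c:4]1[C@H:2](CN2C(=O)Nc1ccc(cc1)C)[CH2:3]`. In the reactant, C4 is a thiophene ring carbon that bears no hydrogen and is drawn as the radical centre. One ring neighbour of C4 carries the carboxylic acid group; the other carries a nitrogen atom. That nitrogen holds the allyl group, with C2 as the inner alkene carbon and C3 as the terminal methylene, and also a urea carbonyl whose far nitrogen bears a para-tolyl group. The methyl ester stands on the ring carbon beyond that nitrogen-bearing one, beside the sulfur. Read left to right, the step is a five-membered ring closure by an aryl radical on an allyl group. The bond C2-C4 forms, and nothing is drawn as breaking. C3-C2 falls to a single bond, and in the product C3 is a methylene carbon outside the new ring, drawn as the radical centre.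

Two questions are open at the transition state: how far apart do C2 and C4 stand, and how much has C3-C2 stretched? The calculation yields C2-C4 measuring 2.28 Å in the transition structure, with C3-C2 at 1.35 Å at the saddle point. For comparison, the alkene bond spans C3-C2 measuring 1.33 Å at the start of the path against C3-C2 measuring 1.49 Å in the path's last minimum. The new bond has C2-C4 of length 1.52 Å at the path's end.

How high is the step, and where does it finish? Energies here need one convention: values are gas-phase electronic energy, measured from the starting minimum. A neural network potential named OrbMol v2 produced energies and structures. The closure has a 1.4 kcal/mol barrier. Its balance is a -33.2 kcal/mol reaction energy, between the minima at either end. One starting conformer underlies the barrier. The potential mimics ωB97M-V in def2-TZVPD.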